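Start with the groups on the reacting atoms in `C[C:6]1(C)[CH:1]=[C:8](c2cccc(F)c2)[CH:3]=[CH:9][S:4]1>>C[C:6](C)=[CH:1]/[C:8](c1cccc(F)c1)=[CH:3]\[CH:9]=[S:4]`: C6 carries two methyl groups, and C8 carries a phenyl ring with a fluorine meta to the ring's point of attachment. C1, C3 and C9 each carry one hydrogen, and S4 has exactly two neighbours, C6 and C9. As drawn, from left to right, this step is a six-electron ring opening of a 2H-thiopyran, in which the bond from sulfur to the saturated ring carbon breaks, to an open-chain thiocarbonyl compound with a cis middle double bond.

What is the molecule on the left? It is a six-membered ring of five carbons and one sulfur. Its two double bonds are C1-C8 and C3-C9, with the single bond C8-C3 between them. And the molecule on the right? It is an open chain: read along it and you meet C6, C1, C8, C3, C9 and S4 in that order, with S4 at one terminus.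

Which bond is gone? S4-C6 breaks, and no new pair of atoms becomes bonded. What happens to the bonds along the chain, then? C1-C8 drops to a single bond, and C3-C9 drops to a single bond. C6-C1 rises to a double bond, C8-C3 rises to a double bond, and S4-C9 rises to a double bond. Now count the neighbours of C6: you find four on the left, the two methyl carbons, C1 and S4, and three on the right. At the sulfur terminus, C9 with its one hydrogen is the thiocarbonyl carbon, and S4 has C9 as its one neighbour.

Electronic energies in the gas phase are used throughout; one set of geometries, optimised at B3LYP-D3(BJ)/def2-SVP, serves both levels; a reaction energy is the difference between the reactant and the product, each at its lowest located minimum. From B3LYP-D3(BJ)/def2-SVP to ωB97M-V/def2-TZVP this step's reaction energy goes from 14.7 kcal/mol to 21.2 kcal/mol; that is a shift of +6.5 kcal/mol. For this class (290 counted steps), the shift has a median of +5.6 kcal/mol, eight of ten from +3.8 kcal/mol to +7.0 kcal/mol; this step, one of those counted, lies inside that span. For a further step in this class, add 5.6 kcal/mol to the value at B3LYP-D3(BJ)/def2-SVP, and the result estimates that step's reaction energy at ωB97M-V/def2-TZVP, give or take 1.8 kcal/mol, as far as that span reaches from the median; that margin is on the change of level alone. For this step the rule yields 14.7 kcal/mol plus 5.6 kcal/mol, that is 20.3 kcal/mol, where ωB97M-V/def2-TZVP gives 21.2 kcal/mol; the two values lie 0.9 kcal/mol apart, inside the margin.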